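How high is the barrier when this radical closes its ring?

Let us read the drawing before any number: `[c:7]1c(N(C[CH:9]=[CH2:4])C(N)=O)[nH]c(c(N(C(C[C@H](CCCN/C(N)=N/[H])N)=O)C)c1)=O>>[CH2:4]1[CH:9]CN(c2[c:7]1cc(c(=O)[nH]2)N(C)C(C[C@@H](N)CCCN/C(N)=N/[H])=O)C(=O)N`. C7 belongs to a six-membered ring that holds a nitrogen with its hydrogen and a ring carbonyl group, and C7 carries the radical and no hydrogen. One neighbour of C7 is a ring carbon with a hydrogen, and the ring carbon beyond it holds the side chain through a methylated amide nitrogen. The other neighbour of C7 bears a nitrogen, and that nitrogen carries a urea group and the allyl group. Within the allyl group, C9 is the inner alkene carbon and C4 the terminal methylene.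

The drawing shows a closure of a six-membered ring by an aryl radical at an allyl group. C4-C7 is the new bond, and C4-C9 drops to a single bond. In the product the radical centre is C9. How far apart are C4 and C7 in the transition structure, and how much has C4-C9 stretched there?

The reactant has a C4-C9 distance of 1.32 Å at the path's start. The saddle point has C4-C7 of length 2.40 Å in the transition state and a C4-C9 distance of 1.34 Å at the saddle point. The product has C4-C7 of length 1.51 Å at the end of the path and a C4-C9 distance of 1.49 Å at the path's end.

Now to the energy: gas-phase electronic energy is meant, measured from the reactant-side minimum. The source of the energies and geometries is a neural network potential, OrbMol v2. For the climb to the saddle point, the calculation finds a 3.0 kcal/mol barrier. And where does the step finish? The product lies at a reaction energy of -41.6 kcal/mol, from start to end of the path. One initial conformer underlies the barrier. The potential was fitted to ωB97M-V with def2-TZVPD.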